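Start with the structures as drawn, and keep your eye on the reacting atoms: `[BH3-:8][NH3+:4].C1CC1[C:7](C1CC1)=[O:3]>>[BH2:8][NH2:4].C1CC1[CH:7](C1CC1)[OH:3]`. C7 carries two cyclopropyl groups and a double bond to O3. B8 carries three hydrogens, H8 among them, and a bond to N4. N4 also carries three hydrogens, H4 among them. The step drawn here, read from left to right, is a transfer of two hydrogens from an amine borane to a carbonyl group. Partner A is `[BH3-:8][NH3+:4]`, which bears H8, N4, H4 and B8, and partner B is `[O:3]=[C:7](C1CC1)C1CC1`, which bears O3 and C7.

Which bonds have to change? H4-O3 and H8-C7 form, and H4-N4 and B8-H8 break. C7-O3 drops to a single bond.

What would you expect from these structures? The forecaster reasoned that the cyclopropyl groups would donate into the carbonyl group and make C7 less electrophilic. That should raise the cost of delivering H8 to C7. The forecaster also reasoned that the polarities would match at both ends, with hydridic H8 going to positive C7 and protic H4 going to basic O3. These two influences should pull on the barrier in opposite directions, and the forecaster judged its height from that balance.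

And what about H4? The forecaster reasoned that O3 would become strongly basic only once charge from the incoming H8 had reached it. H4 should stay close to N4, and H4-O3 should still be long at the transition state. The forecaster concluded that H4-N4 would have lost more bond order than H4-O3 had gained. H4-N4 would then be further along.

Now look at the saddle point itself. The optimised structure has 1.31 Å for H4-O3 and 1.39 Å for H8-C7 and 1.18 Å for H4-N4 and 1.36 Å for B8-H8 at the transition state. The forecast of 1.45 Å for H4-O3 was 0.14 Å too long. The forecast of 1.17 Å for H4-N4 was 0.01 Å too short, which counts as a hit. Where did the two breaking bonds begin? You find an H4-N4 distance of 1.03 Å at the reactant end of the path and a B8-H8 distance of 1.23 Å. And where do the two forming bonds finish? They reach an H4-O3 distance of 0.97 Å at the product end of the path and an H8-C7 distance of 1.11 Å.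

To follow each bond you need a common yardstick. By bond order is meant the Wiberg bond order in the IAO basis, by charge the IAO charge, at B3LYP-D3(BJ)/def2-SVP. How far has the transfer of H4 come? H4-O3 stands at 35% of its change in bond order at the transition state, and H4-N4 stands at 34% of its change in bond order. The blind forecast that H4-N4 would be further along than H4-O3 at the transition state does not hold: at the transition state, H4-O3 and H4-N4 are about equally far along. Along the path H4-O3 and H4-N4 change together. And H8? H8-C7 stands at 45% of its change in bond order at the transition state, and B8-H8 stands at 48% of its change in bond order. At the transition state, B8-H8 and H8-C7 are about equally far along.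

Where does the whole structure lie between reactant and product? The four forming and breaking bonds have made 40% of their change in bond order on average at the transition state, and the transition state is central. Along the path the bonds change in one stage. Which partner gives electrons? Partner A has given up 0.24 e of charge at the transition state, and partner B has taken up 0.24 e of charge at the transition state.

Now you can ask about energy. What follows is electronic energy at ωB97M-V/def2-TZVP on geometries from B3LYP-D3(BJ)/def2-SVP in the gas phase wherever nothing else is named, with each barrier counted from the separated molecules. How high is the barrier? The calculation arrives at a barrier of 9.4 kcal/mol in electronic energy above the separated molecules at ωB97M-V/def2-TZVP//B3LYP-D3(BJ)/def2-SVP in the gas phase. The blind forecast of 27.0 kcal/mol for the barrier in electronic energy above the separated molecules at ωB97M-V/def2-TZVP//B3LYP-D3(BJ)/def2-SVP in the gas phase was 17.6 kcal/mol too high. What does it cost to bend each partner into shape? The 23.8 kcal/mol of electronic energy to distort partner A, the 16.9 kcal/mol of electronic energy to distort partner B and the electronic interaction energy of -37.3 kcal/mol between them add up to the barrier of 3.4 kcal/mol in electronic energy above the separated molecules at B3LYP-D3(BJ)/def2-SVP in the gas phase.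

Where does the step end? It closes with a -13.5 kcal/mol reaction energy in electronic energy between the separate, relaxed molecules of the two sides at ωB97M-V/def2-TZVP//B3LYP-D3(BJ)/def2-SVP in the gas phase.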